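Student: If I see only the drawn structures of this formyl shift, how high a barrier and what kind of transition state does the calculation give, and how far off was a forecast made from the structures alone?

The forecaster thought at once of a shift of the formyl group across a chain of three carbons. Let me show you what is on the page. The reactant is `[H]/[N:9]=[C:3]([CH:5]=O)/[CH:2]=[CH:1]\N` and the product is `N[CH:1]([CH:5]=O)[CH:2]=[C:3]=[NH:9]`. The formyl carbon C5 is attached to C3, the carbon that also carries the imine nitrogen N9. In the product C5 is attached to C1, the carbon that bears the amino group. As drawn, C3-C5 breaks and C5-C1 forms. C2 lies between the two ends of the chain.

Now the reasoning from the structures alone. The forecaster reasoned that a carbon group migrating across such a unit should have to pass through a bridged arrangement with long partial bonds to both ends. It reasoned that shifts of this kind would be costly. The forecaster thought the carbonyl of the migrating group could take up electron density at C5 and would ease the climb compared with an alkyl migration. The amino group was expected to help bond making at C1, and the imine nitrogen was expected to help the bond at C3 to loosen. The forecaster judged that the product would lie above the conjugated reactant, and it thought this would push the saddle point toward the product side. It also reasoned that the bridge should keep the two partial bonds alike in length, with the new bond expected to be the longer one. Weighing these, the forecaster concluded that the transition state would be central.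

Turn now to the geometry that the calculation finds. The bond to be made starts the comparison: the optimised saddle point has a C5-C1 distance of 2.09 Å at the transition state. The forecast of 2.15 Å for C5-C1 was 0.06 Å too long, which counts as a hit. The bond that is given up shows a C3-C5 distance of 2.10 Å, against a C3-C5 distance of 1.51 Å at the reactant end of the path. For this second length, the blind forecast of 2.10 Å for C3-C5 at the transition state was exactly right, which counts as a hit.

Next comes the energy, and a convention is needed: energies are given in electronic energy at ωB97M-V/def2-TZVP//B3LYP-D3(BJ)/def2-SVP in the gas phase, unless something else is named, and a barrier is counted from the minimum at the reactant end of the path. The computed climb is a barrier in electronic energy above the minimum at the reactant end of the path at ωB97M-V/def2-TZVP//B3LYP-D3(BJ)/def2-SVP in the gas phase that comes to 75.5 kcal/mol. On the height, the blind forecast of 48.0 kcal/mol for the barrier in electronic energy above the minimum at the reactant end of the path at ωB97M-V/def2-TZVP//B3LYP-D3(BJ)/def2-SVP in the gas phase was 27.5 kcal/mol too low.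

What remains is where the saddle point stands along the way. A word on definitions: charges are IAO charges and bond orders are Wiberg bond orders in the IAO basis, at B3LYP-D3(BJ)/def2-SVP. In these terms C5-C1 has made 36% of its change in bond order at the transition state, and C3-C5 has made 67% of its change in bond order. Over both bonds, the two forming and breaking bonds have made 51% of their change in bond order on average. As to its position, the blind forecast that the transition state would be central holds: the transition state is central.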